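Question: for the step `CC(C)Oc1cc[c:2]([N:7]=[N+:8]=[N-:3])[n:6]c1>>CC(C)Oc1cc[c:2]2[n:7][n:8][n:3][n:6]2c1`, how high is the barrier, and which number does "the barrier" stand for?

N6-N3 is the one bond that forms, and no bond breaks. C2-N7 goes up in bond order and N8-N3 goes down, and both stay in place. The azide chain hangs on C2 through N7, and N6 is the ring nitrogen next to C2, so joining the chain end N3 to N6 closes a five-membered ring of C2, N7, N8, N3 and N6. The isopropoxy group stays outside the bonds that change. As drawn, from left to right, this step is an azide-tetrazole ring closure.

How high does the saddle point of this closure stand above the open chain? How far does that figure shift from one kind of energy to the next, and does it depend on where the count starts?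

What follows is electronic energy at ωB97M-V/def2-TZVP on geometries from B3LYP-D3(BJ)/def2-SVP in the gas phase wherever nothing else is named, with each barrier counted from the reactant at its lowest located minimum. In bare electronic energy, the closure has a barrier in electronic energy above the reactant at its lowest located minimum at ωB97M-V/def2-TZVP//B3LYP-D3(BJ)/def2-SVP in the gas phase that comes to 20.1 kcal/mol. Zero-point energy is the next term to bring in, and the step then shows a barrier in electronic energy with zero-point energy above the reactant at its lowest located minimum at ωB97M-V/def2-TZVP//B3LYP-D3(BJ)/def2-SVP in the gas phase that comes to 19.6 kcal/mol. Enthalpy is the kind after that, and here the calculation arrives at a barrier in enthalpy above the reactant at its lowest located minimum at ωB97M-V/def2-TZVP//B3LYP-D3(BJ)/def2-SVP in the gas phase that comes to 19.0 kcal/mol. Free energy comes next, where the step has a barrier in free energy (harmonic, 1 atm) above the reactant at its lowest located minimum at ωB97M-V/def2-TZVP//B3LYP-D3(BJ)/def2-SVP in the gas phase that comes to 20.6 kcal/mol. The treatment of the low modes is the next thing to vary, and with it the step shows a barrier in free energy (low modes after Grimme, 1 atm) above the reactant at its lowest located minimum at ωB97M-V/def2-TZVP//B3LYP-D3(BJ)/def2-SVP in the gas phase that comes to 20.3 kcal/mol.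

Then comes the standard state. The standard state of a free energy in a dissolved system is the fixed reference concentration of each species at which that free energy is quoted. With harmonic modes, this choice brings a barrier in free energy (harmonic, 1 M) above the reactant at its lowest located minimum at ωB97M-V/def2-TZVP//B3LYP-D3(BJ)/def2-SVP in the gas phase that comes to 20.6 kcal/mol. With the low modes after Grimme, the step has a barrier in free energy (low modes after Grimme, 1 M) above the reactant at its lowest located minimum at ωB97M-V/def2-TZVP//B3LYP-D3(BJ)/def2-SVP in the gas phase that comes to 20.3 kcal/mol.

From where is all this counted? One molecule reacts here, so there are no separated partners to count from. The minimum at the reactant end of the path is a starting point of its own, and from it the closure has a barrier in electronic energy above the minimum at the reactant end of the path at ωB97M-V/def2-TZVP//B3LYP-D3(BJ)/def2-SVP in the gas phase that comes to 20.1 kcal/mol.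

Where does the step lead? The closure has a 0.9 kcal/mol reaction energy in electronic energy between the minima at the two ends of the path at B3LYP-D3(BJ)/def2-SVP in the gas phase. The closure has a -5.3 kcal/mol reaction energy in electronic energy between the minima at the two ends of the path at ωB97M-V/def2-TZVP//B3LYP-D3(BJ)/def2-SVP in the gas phase.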